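Notes to self: one saddle point, several levels. Start from the drawing: `C[Si](C)(C)[c:4]1o[cH:6][cH:3][cH:9]1.FC(F)[CH:2]=[O:1]>>C[Si](C)(C)[C@@:4]12O[C@@H:6]([CH:3]=[CH:9]1)[O:1][C@@H:2]2C(F)F`. In the five-membered ring of `C[Si](C)(C)[c:4]1[cH:9][cH:3][cH:6]o1`, C4 carries the trimethylsilyl group and is bonded to the ring oxygen. C6 is the other carbon bonded to that oxygen, and it carries a hydrogen. In `[O:1]=[CH:2]C(F)F`, C2 carries the difluoromethyl group and a hydrogen, and it is double-bonded to O1. The two substituted carbons meet: C4-C2 forms, joining the carbon with the silyl group to the carbon with the difluoromethyl group. C6-O1 closes the other link, between the hydrogen-bearing ring carbon and the carbonyl oxygen. C2-O1 drops to a single bond. C4-C9 and C3-C6 each drop to a single bond, and C9-C3 rises to a double bond. In the product the old ring oxygen bridges C4 and C6.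

As drawn, from left to right, this step is a hetero-Diels-Alder reaction of a diene with a heterodienophile.

The saddle point and the minima on both sides were optimised at B3LYP-D3(BJ)/def2-SVP in the gas phase. At the saddle point the reacting atoms form a ring of six atoms, and it is the exo form, with difluoromethyl as the reference group. Every other level below is a single point on those geometries. Open questions: how high is the barrier, how far does the number differ from level to level, and on which side of zero does the reaction energy lie at each one?

Unless something else is named, an energy here is an electronic energy at B3LYP-D3(BJ)/def2-SVP in the gas phase and a barrier is counted from the separated molecules. The reference for everything below is a 16.5 kcal/mol barrier at B3LYP-D3(BJ)/def2-SVP in the gas phase, in electronic energy, above the separated molecules. Beside it stands a reaction energy of -0.1 kcal/mol at B3LYP-D3(BJ)/def2-SVP in the gas phase, in electronic energy, between the separate, relaxed molecules of the two sides.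

Basis sets next. On those same geometries the calculation gives a 22.4 kcal/mol barrier at B3LYP-D3(BJ)/def2-TZVP//B3LYP-D3(BJ)/def2-SVP in the gas phase, in electronic energy, above the separated molecules. With it goes a reaction energy of 7.2 kcal/mol at B3LYP-D3(BJ)/def2-TZVP//B3LYP-D3(BJ)/def2-SVP in the gas phase, in electronic energy, between the separate, relaxed molecules of the two sides. From B3LYP-D3(BJ)/def2-SVP to B3LYP-D3(BJ)/def2-TZVP//B3LYP-D3(BJ)/def2-SVP the barrier, counted from the separated molecules, rises by 5.9 kcal/mol; both barriers are in electronic energy in the gas phase.

Next on those geometries comes a 24.7 kcal/mol barrier at B3LYP/6-31G(d)//B3LYP-D3(BJ)/def2-SVP in the gas phase, in electronic energy, above the separated molecules. The two sides stand at a reaction energy of 7.9 kcal/mol at B3LYP/6-31G(d)//B3LYP-D3(BJ)/def2-SVP in the gas phase, in electronic energy, between the separate, relaxed molecules of the two sides. From B3LYP-D3(BJ)/def2-SVP to B3LYP/6-31G(d)//B3LYP-D3(BJ)/def2-SVP the barrier, counted from the separated molecules, rises by 8.2 kcal/mol; both barriers are in electronic energy in the gas phase.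

Two levels remain, each with a functional of its own, and they share one basis set. On the same geometries, the first of them yields a 17.9 kcal/mol barrier at M06-2X/6-311+G(d,p)//B3LYP-D3(BJ)/def2-SVP in the gas phase, in electronic energy, above the separated molecules. Its partner number is a reaction energy of -3.3 kcal/mol at M06-2X/6-311+G(d,p)//B3LYP-D3(BJ)/def2-SVP in the gas phase, in electronic energy, between the separate, relaxed molecules of the two sides. From B3LYP-D3(BJ)/def2-SVP to M06-2X/6-311+G(d,p)//B3LYP-D3(BJ)/def2-SVP the barrier, counted from the separated molecules, rises by 1.4 kcal/mol; both barriers are in electronic energy in the gas phase.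

The second, again on those geometries, yields a 20.9 kcal/mol barrier at ωB97X-D/6-311+G(d,p)//B3LYP-D3(BJ)/def2-SVP in the gas phase, in electronic energy, above the separated molecules. For the two sides there is a reaction energy of 0.3 kcal/mol at ωB97X-D/6-311+G(d,p)//B3LYP-D3(BJ)/def2-SVP in the gas phase, in electronic energy, between the separate, relaxed molecules of the two sides. From B3LYP-D3(BJ)/def2-SVP to ωB97X-D/6-311+G(d,p)//B3LYP-D3(BJ)/def2-SVP the barrier, counted from the separated molecules, rises by 4.4 kcal/mol; both barriers are in electronic energy in the gas phase.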